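Study notes on one step: `C[O:7][CH:3](C)[CH2:2][NH2:8]>>C[O:7][CH2:2][CH:3](C)[NH2:8]`.

The forecaster thought that the two structures showed two heteroatom substituents swapping neighbouring carbons in one concerted motion. As drawn, the reactant carries the methoxy group on C3, next to a methyl group, and the amino group on the methylene carbon C2. In the product the methoxy group sits on C2 and the amino group on C3, and the methyl group stays on C3. So C3-N8 and C2-O7 form, while C3-O7 and C2-N8 break. C2 and C3 stay bonded to each other in both drawings, and no bond to hydrogen changes.

The forecaster pictured a four-centre arrangement in which oxygen and nitrogen each bridged the two carbons roughly midway between them. It expected the bond between the two carbons to stay intact while the substituents slid past one another. The forecaster argued that this geometry would force both heteroatoms into three-centre bonding with carbons still close to tetrahedral. It reasoned that a synchronous double migration of this kind would be costly. The forecaster concluded that the barrier should stand above ordinary substitution or elimination steps, in the range of a concerted dyotropic exchange.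

For the position of the saddle point, the forecaster looked at the two ends. The forecaster judged the two isomers to be almost equally stable. It reasoned that moving the ether and the amine between the secondary and the primary carbon should change little. It expected the methyl group on C3 to do little to tell the two isomers apart. An almost thermoneutral step with a symmetric bridging motion should then have its transition state sitting centrally on the path.

The oxygen was the forecaster's way into the geometry. It expected a bridging oxygen to have both partial bonds stretched, with C2-O7 and C3-O7 nearly equal in length. The forecaster reasoned that C3 was the more substituted carbon, and that this should make C3-O7 a little longer than C2-O7.

Now the calculation, beginning with the height of the climb. The level is ωB97M-V/def2-TZVP//B3LYP-D3(BJ)/def2-SVP in the gas phase and the energies are given in electronic energy, unless something else is named; a barrier is counted from the minimum at the reactant end of the path. Keeping the structures of the saddle point and of the minima on both sides as B3LYP-D3(BJ)/def2-SVP gave them, the barrier in electronic energy above the minimum at the reactant end of the path in the gas phase is 85.9 kcal/mol at B3LYP-D3(BJ)/def2-SVP, 87.3 kcal/mol at M06-2X/def2-TZVP and 85.1 kcal/mol at ωB97M-V/def2-TZVP. The blind forecast of 70.0 kcal/mol for the barrier in electronic energy above the minimum at the reactant end of the path at ωB97M-V/def2-TZVP//B3LYP-D3(BJ)/def2-SVP in the gas phase came out 15.1 kcal/mol too low. The step from `COC(C)CN` to `COCC(C)N` comes with a reaction energy of -2.4 kcal/mol in electronic energy between the minima at the two ends of the path at ωB97M-V/def2-TZVP//B3LYP-D3(BJ)/def2-SVP in the gas phase.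

Next, the geometry around the oxygen. Its old bond goes from C3-O7 at 1.42 Å at the reactant end of the path to C3-O7 at 2.31 Å at the transition state. The forecast of 2.02 Å for C3-O7 came out 0.29 Å too short. Its new bond appears in the optimised product as C2-O7 at 1.40 Å at the product end of the path, and the saddle point has C2-O7 at 2.26 Å at the transition state. The forecast of 1.95 Å for C2-O7 came out 0.31 Å too short.

The nitrogen side is worth writing down as well. Its old bond goes from C2-N8 at 1.46 Å at the reactant end of the path to C2-N8 at 1.62 Å at the transition state. Its new bond goes from C3-N8 at 1.67 Å to C3-N8 at 1.46 Å at the product end of the path.

Distances alone leave the electrons out, so bond orders and charges come next. By bond order is meant the Wiberg bond order in the IAO basis, by charge the IAO charge, at B3LYP-D3(BJ)/def2-SVP. The bond order of C3-O7 at the transition state, 0.13, is smaller than that of C2-N8, 0.74, and the bond order of C2-O7 at the transition state, 0.15, is smaller than that of C3-N8, 0.68. On the heteroatoms, the calculation sets O7 with a charge of -0.39 e at the reactant end of the path beside O7 with a charge of -0.74 e at the transition state. For the nitrogen it sets N8 with a charge of -0.55 e at the reactant end of the path beside N8 with a charge of -0.40 e at the transition state. The carbons carry C3 with a charge of 0.11 e at the reactant end of the path beside C3 with a charge of 0.08 e at the transition state, and C2 with a charge of -0.14 e at the reactant end of the path beside C2 with a charge of -0.07 e at the transition state.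

How far has each bond come at the saddle point? C3-O7 has made 87% of its change in bond order, and C3-N8 has made 67% of its change in bond order. For the other pair, C2-N8 has made 29% of its change in bond order, and C2-O7 has made 13% of its change in bond order. Along the path C2-O7 lags behind C3-O7, and along the path C3-N8 changes before C2-O7. Along the path the bonds change in one stage. The four forming and breaking bonds have made 49% of their change in bond order on average at the transition state, with a synchronicity of 0.62 at the transition state. The blind forecast that the transition state would be central holds: the transition state is central.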